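Which groups sit at the reacting atoms? In `C1CC1[C@@H:5]1C[CH:8]=[CH:3][CH:1]=[CH:6]1>>C1CC1[C:5]1=[CH:6][CH:1]=[CH:3][CH2:8]C1` a cyclopropyl group and the hydrogen H5 both sit on C5, a saturated ring carbon whose other two neighbours are C6 and an unlabelled ring methylene. C8, the atom that receives H5, is a doubly bonded ring carbon bearing one hydrogen of its own and joined to that same methylene. C6, C1 and C3 each bear one hydrogen and no other group.

The step drawn here, read from left to right, is a [1,5]-sigmatropic hydrogen shift.

What is the reactant? It is a six-membered carbon ring holding a cyclohexadiene unit, `[CH:3]1=[CH:8]C[C@@H:5](C2CC2)[CH:6]=[CH:1]1`, with double bonds C3-C8 and C6-C1 joined through the single bond C1-C3. C5 carries four different groups as drawn and is a stereocentre. Two paths link C5 to C8 around the ring: one through the methylene, the other through C6, C1 and C3. H5 shifts along the second of these.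

Which bonds change? H5-C5 breaks and H5-C8 forms. C5-C6 rises to a double bond, and C1-C3 rises to a double bond. C6-C1 drops to a single bond, and C3-C8 drops to a single bond. No ring opens or closes, and the cyclopropyl group stays on C5.

What is new in the product `[CH:1]1=[CH:3][CH2:8]C[C:5](C2CC2)=[CH:6]1`? The ring now holds two neighbouring methylene carbons, C8 and the unlabelled one. The cyclopropyl group now stands on C5 as an end of the diene, and the stereocentre is gone.

Counted from the reactant at its lowest located minimum: electronic energies, gas phase, geometries from B3LYP-D3(BJ)/def2-SVP throughout.

At B3LYP-D3(BJ)/def2-SVP this step's barrier is 40.5 kcal/mol, at ωB97M-V/def2-TZVP 42.5 kcal/mol: a move by +2.0 kcal/mol.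

The class's own record, 502 steps computed alike: a median move of +3.3 kcal/mol, eight of ten from +0.8 kcal/mol to +4.5 kcal/mol: this step lies inside that span.

In eight of ten or more of these steps the class's median, added to the barrier at B3LYP-D3(BJ)/def2-SVP, gave the barrier at ωB97M-V/def2-TZVP to within 2.5 kcal/mol: on a next step of the class computed alike allow for that much.

This step's own sum, 43.8 kcal/mol, misses its barrier at ωB97M-V/def2-TZVP by 1.3 kcal/mol: within the allowance.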